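`CC(C)/[CH:3]=[S+:9]/[O-:8].Clc1cccc([CH:4]=[CH2:2])c1`

An isopropyl group sits on C3 of the sulfine and a meta-chlorophenyl group sits on C4 of the alkene in `CC(C)/[CH:3]=[S+:9]/[O-:8].Clc1cccc([CH:4]=[CH2:2])c1>>CC(C)[C@H:3]1[S:9][O:8][C@H:4](c2cccc(Cl)c2)[CH2:2]1`. As drawn, from left to right, this step is a 1,3-dipolar cycloaddition of a sulfine (a thiocarbonyl oxide) to an alkene. This sulfine has two forms, and this step starts from the one with the larger group on carbon across from the oxygen; its barrier and reaction energy count from that form alone. In the sulfine `CC(C)/[CH:3]=[S+:9]/[O-:8]`, C3 carries one hydrogen beside the isopropyl group and is joined to S9 by a double bond. S9 bears the formal positive charge and is bonded to O8, which bears the formal negative charge. C3, S9 and O8 make up an open chain of three atoms, with the isopropyl-bearing carbon at one end and the oxygen at the other. In the alkene `[CH2:2]=[CH:4]c1cccc(Cl)c1`, C4 carries one hydrogen and the aryl ring, and a double bond joins it to C2, a methylene end. The chlorine stands on the aryl ring, meta to the ring carbon that bears C4. Two bonds form: C3-C2 joins the sulfine carbon to the methylene end, and O8-C4 joins the sulfine oxygen to the aryl-bearing carbon. C3-S9 drops to a single bond, and C2-C4 drops to a single bond. The product `CC(C)[C@@H:3]1[CH2:2][C@@H:4](c2cccc(Cl)c2)[O:8][S:9]1` carries no formal charges, and S9 is bonded there to C3 and O8. Its ring runs from C3 through S9, O8 and C4 to C2 and closes back on C3. C3 and C4 are stereocentres of the product, each bearing one hydrogen. One level serves throughout, B3LYP-D3(BJ)/def2-SVP, and the energies are electronic; the zero of every barrier is the separated molecules; the geometries are those optimised in the gas phase, and a solvent model enters by single-point energies on them. The barrier of this step is 5.9 kcal/mol in the gas phase, 6.6 kcal/mol in a conductor-like polarizable continuum model of toluene; that makes a shift of +0.7 kcal/mol. Across the 492 steps counted in this class, the same change of medium shifts the barrier by +1.3 kcal/mol in the median, and by +0.7 kcal/mol to +1.9 kcal/mol in eight of ten; this step, itself counted, lies at the lower edge of that span. Where a further step of this class comes in, the barrier in the conductor-like model of toluene is estimated as the one in the gas phase plus 1.3 kcal/mol, plus or minus 0.6 kcal/mol, the farthest that the span runs from its median; what the margin covers is the shift's spread among the counted steps, not a model's error. With this step's own numbers the rule reads 5.9 kcal/mol plus 1.3 kcal/mol, or 7.2 kcal/mol, beside 6.6 kcal/mol computed in the conductor-like model of toluene, and that leaves 0.6 kcal/mol, inside the margin; the barrier in the gas phase, left as it is, lies 0.7 kcal/mol from the value computed in the conductor-like model of toluene. This step's numbers are for its exo transition state, which lies above the endo one. The def2-SVP basis is too small for the bonds of oxidised sulfur. With the geometries unchanged, a better level, ωB97M-V/def2-TZVP, gives this step a gas-phase barrier of 17.5 kcal/mol.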